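`C[C:2](O)=[O:4].C[C:9](O)=[O:1]`

Student: What does swapping the methyl group on C9 for an amino group do to the barrier of this ring closure?

Tutor: Begin with the drawn structures. In the methyl member, `C[C:2](O)=[O:4].C[C:9](O)=[O:1]>>C[C:2]1(O)[O:4][C:9](C)(O)[O:1]1`, both partners are `CC(=O)O`. Each reacting carbon, C2 and C9, carries a methyl group, a hydroxyl group and a doubly bonded oxygen, O4 on C2 and O1 on C9. Two new bonds are needed, C2-O1 forms and O4-C9 forms, and the four reacting atoms make a four-membered ring, `CC1(O)OC(C)(O)O1`. In the amino member, `C[C:2](O)=[O:4].N[C:9](O)=[O:1]>>C[C:2]1(O)[O:1][C:9](N)(O)[O:4]1`, the second partner is `N[C:9](=[O:1])O`. The changed group sits directly on C9, an atom that takes up a new bond, and next to O1.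

Now to what one would expect from the structures alone. A forecaster reasoned that such a closure would go through an uneven, polarized saddle point. It reasoned that two identical acids would offer neither a good nucleophile nor a good electrophile. The forecaster argued that the amino group would feed electron density toward O1 and would steady positive charge growing on C9. It thought that this help should outweigh the cost of disturbing the amino-bearing carbonyl group, and it expected the amino member to cross the saddle with some energy to spare.

For the energies, energies are given in electronic energy at ωB97M-V/def2-TZVP//B3LYP-D3(BJ)/def2-SVP in the gas phase, unless something else is named, and a barrier is counted from the complex of the two partners. The calculation gives this result: the barrier in electronic energy above the complex of the two partners at ωB97M-V/def2-TZVP//B3LYP-D3(BJ)/def2-SVP in the gas phase of the amino member lies 5.7 kcal/mol above that of the methyl member. On the order of the two members, the blind forecast that the amino member would have the lower barrier does not hold: the barrier in electronic energy above the complex of the two partners at ωB97M-V/def2-TZVP//B3LYP-D3(BJ)/def2-SVP in the gas phase for the amino member, 54.3 kcal/mol, is higher than that for the methyl member, 48.6 kcal/mol. On the size of the gap, the blind forecast of 3.0 kcal/mol for the gap by which the amino member would lie below the other, both barriers taken in electronic energy above the complex of the two partners at ωB97M-V/def2-TZVP//B3LYP-D3(BJ)/def2-SVP in the gas phase, came out 8.7 kcal/mol too large.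

Next come the two transition states. A word on terms: charges are IAO charges and bond orders are Wiberg bond orders in the IAO basis, at B3LYP-D3(BJ)/def2-SVP. The bond made by O1, the neighbour of the changed group, is C2-O1. According to the calculation, C2-O1 at the transition state of the methyl member, 1.82 Å, is longer than that bond at the transition state of the amino member, 1.58 Å. For the bond made at C9 itself, O4-C9 at the transition state of the methyl member, 1.82 Å, is shorter than that bond at the transition state of the amino member, 1.95 Å. Within the methyl member, C2-O1 and O4-C9 are about equally far along at the transition state of the methyl member. The forecast of an uneven saddle point does not hold for this member. Within the amino member, C2-O1 is further along than O4-C9 at the transition state of the amino member. As for the place along the path, the transition state is central in both members.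

The charges come next, starting at C9, where the calculation finds that the charge on C9 at the transition state of the amino member, 0.65 e, is more positive than that at the transition state of the methyl member, 0.60 e. On its oxygen, the charge on O1 at the transition state of the amino member, -0.47 e, is more positive than that at the transition state of the methyl member, -0.57 e. At the end of the step the calculation finds that the reaction energy in electronic energy between the minima at the two ends of the path at ωB97M-V/def2-TZVP//B3LYP-D3(BJ)/def2-SVP in the gas phase for the methyl member, 24.0 kcal/mol, is lower than that for the amino member, 37.9 kcal/mol.

Which charge on O4 goes with the lower barrier in this pair?

In this pair the lower barrier in electronic energy above the complex of the two partners at ωB97M-V/def2-TZVP//B3LYP-D3(BJ)/def2-SVP in the gas phase goes with the less negative charge on O4 at the transition state.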